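The two partners are `C=CC[N+:6](=[CH2:3])[O-:7]` and `CC(C)O[CH:1]=[CH2:2]`. In the first, an allyl group sits on the positively charged N6, C3 is a methylene end doubly bonded to N6, and O7 carries the negative formal charge. In the second, an isopropoxy group is attached through its oxygen to C1, which keeps one hydrogen, while C2 is a methylene end. The dipole offers C3 and O7 as its termini, and the alkene offers C1 and C2.

The fork lies in which alkene carbon meets which terminus. Drawn as `C=CC[N+:6](=[CH2:3])[O-:7].CC(C)O[CH:1]=[CH2:2]>>C=CC[N:6]1[CH2:3][C@H:1](OC(C)C)[CH2:2][O:7]1`, the substituted carbon bonds to carbon: C3-C1 and O7-C2 form, and the isopropoxy group ends up on a ring carbon between two methylene groups. Drawn as `C=CC[N+:6](=[CH2:3])[O-:7].CC(C)O[CH:1]=[CH2:2]>>C=CC[N:6]1[CH2:3][CH2:2][C@@H:1](OC(C)C)[O:7]1`, the substituted carbon bonds to oxygen: C3-C2 and O7-C1 form, and C1 in the product carries both the ring oxygen O7 and the ether oxygen. In either case C3-N6 drops to a single bond, C1-C2 drops to a single bond, and a five-membered ring closes. Each of the two connections goes by two names, endo and exo, and the products within each pair are drawn as mirror images: `C=CCN1C[C@H](OC(C)C)CO1` and `C=CCN1C[C@@H](OC(C)C)CO1` for the endo and exo paths at carbon, `C=CCN1CC[C@@H](OC(C)C)O1` and `C=CCN1CC[C@H](OC(C)C)O1` for the endo and exo paths at oxygen. The configuration drawn at C1 is arbitrary, since each path gives both enantiomers.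

The forecaster reasoned that the isopropoxy group would make C2 the nucleophilic end of the alkene and C1 the electrophilic end. It reasoned that C2 would bond to C3 and that O7 would close onto C1. Mismatched polarity should then put both paths at carbon above both paths at oxygen. Within each pair the forecaster expected exo to lie below endo. The exo arrangement should keep the isopropoxy group away from the allyl group. The forecaster expected a rising order of exo at oxygen, endo at oxygen, exo at carbon and endo at carbon.

Energies are given in electronic energy at ωB97M-V/def2-TZVP//B3LYP-D3(BJ)/def2-SVP in the gas phase and a barrier is counted from the separated molecules, unless something else is named. The blind forecast that the barriers would rise in the order the exo substituted carbon at oxygen path, the endo substituted carbon at oxygen path, the exo substituted carbon at carbon path and the endo substituted carbon at carbon path does not hold: in rising order of the barrier in electronic energy above the separated molecules at ωB97M-V/def2-TZVP//B3LYP-D3(BJ)/def2-SVP in the gas phase: the exo substituted carbon at oxygen path, 9.6 kcal/mol, and the endo substituted carbon at oxygen path, 10.3 kcal/mol, about the same; the endo substituted carbon at carbon path, 17.1 kcal/mol; the exo substituted carbon at carbon path, 18.6 kcal/mol.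

Within the pair at oxygen, the barrier in electronic energy above the separated molecules at ωB97M-V/def2-TZVP//B3LYP-D3(BJ)/def2-SVP in the gas phase of the exo substituted carbon at oxygen path and that of the endo substituted carbon at oxygen path lie 0.7 kcal/mol apart, which counts as about the same. The exo substituted carbon at oxygen path and the endo substituted carbon at oxygen path lie too close to name a winner. Across the two connections, the barrier in electronic energy above the separated molecules at ωB97M-V/def2-TZVP//B3LYP-D3(BJ)/def2-SVP in the gas phase of the exo substituted carbon at oxygen path lies 7.5 kcal/mol below that of the endo substituted carbon at carbon path. Set against the other path at carbon, the barrier in electronic energy above the separated molecules at ωB97M-V/def2-TZVP//B3LYP-D3(BJ)/def2-SVP in the gas phase of the exo substituted carbon at oxygen path lies 9.0 kcal/mol below that of the exo substituted carbon at carbon path.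

What separates the four saddle points? Each has its reacting atoms in a ring of five atoms. The optimised structures at carbon show C3-C1 at 2.13 Å and O7-C2 at 2.11 Å at the transition state of the endo substituted carbon at carbon path, and C3-C1 at 2.11 Å and O7-C2 at 2.07 Å at the transition state of the exo substituted carbon at carbon path. Those at oxygen show C3-C2 at 2.15 Å and O7-C1 at 2.24 Å at the transition state of the endo substituted carbon at oxygen path, and C3-C2 at 2.13 Å and O7-C1 at 2.29 Å at the transition state of the exo substituted carbon at oxygen path.

The bond orders are of Wiberg's kind, in the IAO basis, at B3LYP-D3(BJ)/def2-SVP. On that footing, the two forming bonds have made 41% of their change in bond order on average at the transition state of the endo substituted carbon at carbon path, and the two forming bonds have made 43% of their change in bond order on average at the transition state of the exo substituted carbon at carbon path. On the oxygen side, the two forming bonds have made 35% of their change in bond order on average at the transition state of the endo substituted carbon at oxygen path, and the two forming bonds have made 33% of their change in bond order on average at the transition state of the exo substituted carbon at oxygen path. The structures at carbon carry a synchronicity of 0.94 at the transition state of the endo substituted carbon at carbon path and a synchronicity of 0.95 at the transition state of the exo substituted carbon at carbon path. Those at oxygen carry a synchronicity of 0.83 at the transition state of the endo substituted carbon at oxygen path and a synchronicity of 0.78 at the transition state of the exo substituted carbon at oxygen path. As for position along the path, the transition state of the endo substituted carbon at carbon path is central, and the transition state of the exo substituted carbon at carbon path is central. On the oxygen side, the transition state of the endo substituted carbon at oxygen path is early, and the transition state of the exo substituted carbon at oxygen path is early.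

Does the share of bond change made at the transition state go along with the barrier here?

Among the four paths, in every pair that differs in both, the lower barrier in electronic energy above the separated molecules at ωB97M-V/def2-TZVP//B3LYP-D3(BJ)/def2-SVP in the gas phase goes with the smaller mean share of their change in bond order that the two forming bonds have made at the transition state; in one further pair the barrier differs though that share does not.

Now the reaction energies. The four paths stand, in the calculation, in rising order of the reaction energy in electronic energy between the separate, relaxed molecules of the two sides at ωB97M-V/def2-TZVP//B3LYP-D3(BJ)/def2-SVP in the gas phase: the endo substituted carbon at oxygen path, -40.8 kcal/mol, and the exo substituted carbon at oxygen path, -40.8 kcal/mol, about the same; the endo substituted carbon at carbon path, -32.0 kcal/mol, and the exo substituted carbon at carbon path, -32.0 kcal/mol, about the same.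

Does the reaction energy go along with the barrier here?

Among the four paths, in every pair that differs in both, the lower barrier in electronic energy above the separated molecules at ωB97M-V/def2-TZVP//B3LYP-D3(BJ)/def2-SVP in the gas phase goes with the lower reaction energy between the separate, relaxed molecules of the two sides; in one further pair the barrier differs though the reaction energy does not.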